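`C[C:8](C)=[N+:4]=[N-:5].FC(F)[C:9]#[CH:1]>>C[C:8]1(C)[N:4]=[N:5][CH:1]=[C:9]1C(F)F`

`C[C:8](C)=[N+:4]=[N-:5].COC(=O)C[C:9]#[CH:1]>>COC(=O)C[C:9]1=[CH:1][N:5]=[N:4][C:8]1(C)C`

Each of the two reactions drawn here, read from left to right, is a 1,3-dipolar cycloaddition of a diazo compound to an alkyne.

Only one thing differs between the two structures: the group on C9 of the alkyne. In the difluoromethyl member that group is a carbon carrying two fluorines and one hydrogen. In the (methoxycarbonyl)methyl member it's a methylene joined to the carbonyl carbon of a methyl ester. Everything else is shared. The diazo partner is the diazo compound of acetone: C8 carries two methyl groups and is double-bonded to N4, and N4 is double-bonded to the terminal N5. N4 has the formal plus charge, N5 the minus. The alkyne is terminal: C1 has a hydrogen, C9 the varied group. Two bonds form, C8-C9 and N5-C1, and no bond breaks. C8-N4 drops to a single bond. C9-C1, triple in the alkyne, is a double bond in the product. Note for later: the changed group sits directly on a reacting atom, C9, which gains a bond to C8, and the group's own atoms stay outside the new ring. Each product is a five-membered ring of C8, N4, N5, C1 and C9, with an N4-N5 double bond, both methyl groups on C8, a hydrogen on C1 and the varied group on C9.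

One set of geometries, from B3LYP-D3(BJ)/def2-SVP, serves both levels; two barriers that lie 1.0 kcal/mol or less apart count as too close to call; every barrier below is an electronic energy in the gas phase; a barrier means, for both members, the height above the separated molecules.

The barriers at M06-2X/def2-TZVP are 9.0 kcal/mol for the difluoromethyl member and 14.6 kcal/mol for the (methoxycarbonyl)methyl member; between the two lies a gap of 5.6 kcal/mol, the difluoromethyl member being the lower.

For the difluoromethyl member the barrier at ωB97M-V/def2-TZVP is 7.6 kcal/mol, for the (methoxycarbonyl)methyl member it is 12.7 kcal/mol; the difluoromethyl member's is the lower by 5.1 kcal/mol.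

The difluoromethyl member's barrier moves by -1.4 kcal/mol from M06-2X/def2-TZVP to ωB97M-V/def2-TZVP, the (methoxycarbonyl)methyl member's by -1.9 kcal/mol; with its sign, as the (methoxycarbonyl)methyl member's barrier less the difluoromethyl member's, the gap reads +5.6 kcal/mol and then +5.1 kcal/mol: a move of 0.5 kcal/mol.

With 329 pairs of 315 reactions of this class counted, a single barrier moves by a median of 1.7 kcal/mol, the gap of a pair by a median of 0.2 kcal/mol, signs left aside; eight of ten gaps stay within 0.5 kcal/mol; where the gap is called at M06-2X/def2-TZVP, in 252 pairs, the order holds at ωB97M-V/def2-TZVP in 239, turns in none and is too close to call in 13; the count takes in this pair too.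

If a further pair of this class is in question, the estimate of the gap at ωB97M-V/def2-TZVP is the gap at M06-2X/def2-TZVP, to within 0.5 kcal/mol in eight cases of ten; a single barrier is another matter: its median move, 1.7 kcal/mol, is at least twice the gap's, 0.2 kcal/mol; none of these numbers says how accurate either level is.

Worked on this pair: a move of 0.5 kcal/mol, within the allowance of 0.5 kcal/mol; the order of the two holds, with the difluoromethyl member the lower at M06-2X/def2-TZVP as at ωB97M-V/def2-TZVP.

How often such an estimate holds was counted on some computed cases of the class; for further cases it may hold less often.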